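`C/[C:1]([CH:6]=O)=[C:5](\O)[C:4]#N`

Let us put the bonds on the board. C6-C4 forms. C5-C4 breaks, and C1-C6 breaks as well. The alkene bond C5-C1 of the starting material is drawn as a triple bond in one of the products.

The starting material is `C/[C:1]([CH:6]=O)=[C:5](\O)[C:4]#N`. C1 carries a methyl group and the formyl carbon C6; C5 carries a hydroxyl group and the cyano carbon C4. What leaves is the formyl group from C1 and the cyano group from C5, and the two join each other through C6 and C4 to give `N#[C:4][CH:6]=O`. What stays is the two-carbon core with its methyl and hydroxyl groups, `C[C:1]#[C:5]O`. At the saddle point the reacting atoms C1, C6, C4 and C5 form a ring of four atoms.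

So we have one molecule going to two fragments. How high is the climb to that four-membered arrangement? How much does the answer move when we keep the same set of optimised geometries and change only the level at which we evaluate the energy?

We fix our convention now: what follows is electronic energy at B3LYP-D3(BJ)/def2-SVP in the gas phase wherever nothing else is named, with each barrier counted from the minimum at the reactant end of the path.

For the saddle point, the optimisation itself yields a barrier of 96.0 kcal/mol in electronic energy above the minimum at the reactant end of the path at B3LYP-D3(BJ)/def2-SVP in the gas phase. Across the whole step we find a 53.0 kcal/mol reaction energy in electronic energy between the minima at the two ends of the path at B3LYP-D3(BJ)/def2-SVP in the gas phase.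

Now we go through the other entries on the board, one after another. The nearest relative by name yields a barrier of 95.9 kcal/mol in electronic energy above the minimum at the reactant end of the path at B3LYP/def2-SVP//B3LYP-D3(BJ)/def2-SVP in the gas phase. Between these two neighbours, at B3LYP-D3(BJ)/def2-SVP, in electronic energy, the D3(BJ) dispersion term moves the barrier, counted from the minimum at the reactant end of the path, by 0.1 kcal/mol, which counts as about the same.

Next on the board is the second level. The single points there come to a barrier of 96.1 kcal/mol in electronic energy above the minimum at the reactant end of the path at M06-2X/def2-TZVP//B3LYP-D3(BJ)/def2-SVP in the gas phase, alongside a 49.9 kcal/mol reaction energy in electronic energy between the minima at the two ends of the path at M06-2X/def2-TZVP//B3LYP-D3(BJ)/def2-SVP in the gas phase. For the comparison, set against B3LYP-D3(BJ)/def2-SVP, M06-2X/def2-TZVP//B3LYP-D3(BJ)/def2-SVP moves the barrier, counted from the minimum at the reactant end of the path, by 0.1 kcal/mol, which counts as about the same, both in electronic energy in the gas phase.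

The remaining level comes next. Here we obtain a barrier of 95.7 kcal/mol in electronic energy above the minimum at the reactant end of the path at ωB97M-V/def2-TZVP//B3LYP-D3(BJ)/def2-SVP in the gas phase, and for the step as a whole a 52.2 kcal/mol reaction energy in electronic energy between the minima at the two ends of the path at ωB97M-V/def2-TZVP//B3LYP-D3(BJ)/def2-SVP in the gas phase. Set against B3LYP-D3(BJ)/def2-SVP, ωB97M-V/def2-TZVP//B3LYP-D3(BJ)/def2-SVP moves the barrier, counted from the minimum at the reactant end of the path, by 0.2 kcal/mol, which counts as about the same, both in electronic energy in the gas phase.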